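A first look at the structures goes to the ring that they must close: `C/[N+:6]([CH2-:5])=[CH:4]/[C:2](C)=O.CO[CH:1]=[CH2:8]>>CO[C@@H:1]1[CH2:5][N:6](C)[C@H:4]([C:2](C)=O)[CH2:8]1`. As drawn, from left to right, this step is a 1,3-dipolar cycloaddition of an azomethine ylide to an alkene. Partner A is `[CH2-:5]/[N+:6](C)=[CH:4]\[C:2](C)=O`, which bears C2, C4, C5 and N6, and partner B is `[CH2:8]=[CH:1]OC`, which bears C1 and C8.

In partner A the nitrogen N6 carries a methyl group and the formal positive charge, the methylene end C5 carries the formal negative charge, and C4 bears the acetyl group through C2. In partner B the methoxy group stands on C1, and C8 is the unsubstituted end of the double bond. Two bonds form in the drawing, C4-C8 and C5-C1, and C8-C1 and C4-N6 each drop to a single bond. The ring of the product runs through C1, C5, N6, C4 and C8, and it keeps the methoxy group on C1 and the acetyl group on C4.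

The forecaster reasoned that the acetyl group on C4 would pull electron density from the dipole and make partner A the electron-poor side. The methoxy group should push density into the alkene and make C8 the nucleophilic end. The strongest interaction should then lie between C8 and the acyl-bearing carbon C4. The forecaster concluded that C4-C8 would be the tighter of the two bonds at the transition state. C5-C1 was expected to stay long because C1 would be the donor-bearing end of the alkene. The forecaster judged that the matched pairing of a stabilised ylide with a donor alkene would govern the height of the barrier. The forecaster reasoned that both forming bonds would still be long and the ring still open at the transition state, so the transition state should sit early on the path.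

The calculation can now be taken one question at a time, beginning with the course of the path and the geometry at its saddle point. Along the path the bonds change in one stage.

One forming bond joins the acetyl-bearing carbon to the unsubstituted alkene carbon. The optimised structure has C4-C8 at 2.43 Å at the transition state. The forecast of 2.15 Å for C4-C8 turned out 0.28 Å too short. The other forming bond joins the methylene end to the methoxy-bearing carbon, and there the structure has C5-C1 at 2.12 Å. The forecast of 2.45 Å for C5-C1 turned out 0.33 Å too long. These two distances belong beside the finished ring, where the calculation has C4-C8 at 1.56 Å at the product end of the path and C5-C1 at 1.56 Å.

How far the bonds have come needs a second measure, and here charges are IAO charges and bond orders are Wiberg bond orders in the IAO basis, at B3LYP-D3(BJ)/def2-SVP. The forming pair stands at a bond order of 0.28 for C4-C8 at the transition state and a bond order of 0.43 for C5-C1. The computed changes reach beyond the forming pair as well, with a bond order of 1.45 for C8-C1, a bond order of 1.16 for C4-C2 and a bond order of 1.28 for C5-N6. In terms of progress, C4-C8 has covered 29% of the way to its product bond order, and C5-C1 has covered 44% of the way to its product bond order. The two forming bonds have made 36% of their change in bond order on average, with a synchronicity of 0.79 at the transition state. On the position of the saddle point along the path, the blind forecast that the transition state would be early holds: this is an early transition state.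

The flow of charge between the partners is the next item: partner A has given up 0.04 e of charge at the transition state, and partner B has taken up 0.04 e of charge at the transition state.

That leaves the energy of the step. Energies are given in electronic energy at ωB97M-V/def2-TZVP//B3LYP-D3(BJ)/def2-SVP in the gas phase and a barrier is counted from the separated molecules, unless something else is named. Between the two ends of the step the calculation gives a reaction energy that comes to -53.9 kcal/mol between the separate, relaxed molecules of the two sides, in electronic energy at ωB97M-V/def2-TZVP//B3LYP-D3(BJ)/def2-SVP in the gas phase. The frontier orbitals of the partners offer two pairings, and the gap from the HOMO of partner B to the LUMO of partner A at B3LYP-D3(BJ)/def2-SVP, 5.1 eV, is smaller than the gap from the HOMO of partner A to the LUMO of partner B at B3LYP-D3(BJ)/def2-SVP, 6.1 eV. Reaching the shape of the transition state takes energy from both partners, and the electronic distortion energy of partner B at B3LYP-D3(BJ)/def2-SVP in the gas phase, 11.1 kcal/mol, is smaller than that of partner A, 15.6 kcal/mol. Against these costs stands an electronic interaction energy of -21.5 kcal/mol between the two distorted partners at the transition state at B3LYP-D3(BJ)/def2-SVP in the gas phase. The 15.6 kcal/mol of electronic energy to distort partner A, the 11.1 kcal/mol of electronic energy to distort partner B and the electronic interaction energy of -21.5 kcal/mol between them add up to the barrier of 5.2 kcal/mol in electronic energy above the separated molecules at B3LYP-D3(BJ)/def2-SVP in the gas phase. The figure for the step on the convention stated above is then a barrier that comes to 9.9 kcal/mol above the separated molecules, in electronic energy at ωB97M-V/def2-TZVP//B3LYP-D3(BJ)/def2-SVP in the gas phase. The blind forecast of 13.0 kcal/mol for the barrier in electronic energy above the separated molecules at ωB97M-V/def2-TZVP//B3LYP-D3(BJ)/def2-SVP in the gas phase turned out 3.1 kcal/mol too high.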